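The 2-methoxyphenyl member: `[CH3:8][OH:9].COc1ccccc1C[CH:1]=[O:6]>>[CH2:8]=[O:9].COc1ccccc1C[CH2:1][OH:6]`

The fluoro member: `[CH3:8][OH:9].FC[CH:1]=[O:6]>>[CH2:8]=[O:9].FC[CH2:1][OH:6]`

Read from left to right, both reactions drawn here are of one class: each is an uncatalysed transfer of two hydrogens from an alcohol to a carbonyl group.

Same in both reactions: methanol gives up two hydrogens and an aldehyde takes them. In methanol, C8 carries H8 and O9 carries H9. In the aldehyde, C1 is the carbonyl carbon, double-bonded to O6, and its neighbour on the other side is a methylene carbon. Bond changes, identical for the two members: H8-C1 and H9-O6 form, H8-C8 and O9-H9 break. That is two bonds formed and two broken. C8-O9 rises to a double bond, and C1-O6 drops to a single bond.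

The one thing that changes is the group on that methylene carbon. In the 2-methoxyphenyl member it is a benzene ring, joined through one ring carbon, with a methoxy group on the neighbouring ring carbon. In the fluoro member it is a single fluorine atom. Note for later: in each member the group stands next to C1, on a carbon that neither gains nor loses a bond in the drawing.

Products: methanol ends as formaldehyde. The aldehyde ends as a primary alcohol, with the former H8 on C1 and the former H9 on O6, and the varied group still on its methylene carbon.

The level B3LYP-D3(BJ)/def2-SVP and the gas phase hold for every barrier here; both members' barriers are counted from the separated molecules; which barrier is the lower is said only for gaps over 1.0 kcal/mol; both kinds of energy rest on the geometries computed at B3LYP-D3(BJ)/def2-SVP, and the harmonic frequencies are computed there too; a free energy here means 298.15 K and an ideal gas at 1 atm for every molecule; at the saddle point the two molecules move as one: of two molecules' translation and rotation only one molecule's is left, and the free energy counts that loss where the electronic energy does not.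

For the 2-methoxyphenyl member the barrier in electronic energy is 20.8 kcal/mol, for the fluoro member it is 19.6 kcal/mol; the gap is 1.2 kcal/mol, and the lower barrier is the fluoro member's.

In free energy one finds a barrier of 30.6 kcal/mol for the 2-methoxyphenyl member and of 29.4 kcal/mol for the fluoro member: the two lie 1.2 kcal/mol apart, and the fluoro member has the lower barrier.

The change from electronic energy to free energy moves the 2-methoxyphenyl member's barrier by +9.8 kcal/mol and the fluoro member's by +9.8 kcal/mol; the gap, the fluoro member's barrier less the 2-methoxyphenyl member's, stays at -1.2 kcal/mol: no move, to the tenth.

Taking the counted pairs of the class together, 250 pairs of 226 reactions, 9.8 kcal/mol is the median size of a barrier's move and 0.5 kcal/mol that of a gap's; eight of ten gaps move by 0.9 kcal/mol or less; where the gap is called in electronic energy, in 136 pairs, the order holds in free energy in 110, turns in none and is too close to call in 26; the count holds this pair too.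

If a further pair of this class is in question, the gap in free energy is usually found within 0.9 kcal/mol of the gap in electronic energy; the barriers themselves move at least twice as far: 9.8 kcal/mol in the median against 0.5 kcal/mol; how true the harmonic treatment is lies outside these numbers.

This pair's own move of the gap, 0.0 kcal/mol, lies within the 0.9 kcal/mol of eight in ten; and the order stands: the lower barrier is the fluoro member's in electronic energy and in free energy.

How often such an estimate holds was counted on some computed cases of the class; for further cases it may hold less often.

With the geometries unchanged, a better level, ωB97M-V/def2-TZVP, gives electronic barriers of 30.0 kcal/mol for the 2-methoxyphenyl member and 29.0 kcal/mol for the fluoro member.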